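`CC(C)(C)[C:1]1=[CH:6][CH:7]=[CH:8][C:2](C)(C)[S:3]1`

A tert-butyl group sits on C1 and two methyl groups sit on C2, the two carbons bonded to S3 in the reactant of `CC(C)(C)[C:1]1=[CH:6][CH:7]=[CH:8][C:2](C)(C)[S:3]1>>CC(C)(C)[C:1](/[CH:6]=[CH:7]\[CH:8]=[C:2](C)C)=[S:3]`. As drawn, from left to right, this step is a six-electron ring opening of a 2H-thiopyran, in which the bond from sulfur to the saturated ring carbon breaks, to an open-chain thiocarbonyl compound with a cis middle double bond. The ring of the reactant has six atoms, in the sequence S3, C1, C6, C7, C8, C2. Its double bonds are drawn at C6-C1 and C8-C7. S3 carries no substituent beyond its two ring neighbours. C2 bears no hydrogen; its four neighbours are S3, C8 and the two methyl carbons. C6, C7 and C8 each bear one hydrogen. S3-C2 breaks, and this one broken bond opens the ring. S3-C1 rises to a double bond, C2-C8 rises to a double bond and C7-C6 rises to a double bond, while C8-C7 drops to a single bond and C6-C1 drops to a single bond. In the open chain, S3 has C1 as its sole neighbour, and C2 stands at the other end of the chain, with its two methyl groups and a double bond to C8. Electronic energies in the gas phase, barriers from the reactant at its lowest located minimum; both levels on geometries from B3LYP-D3(BJ)/def2-SVP. 25.8 kcal/mol at B3LYP-D3(BJ)/def2-SVP, 26.0 kcal/mol at B3LYP-D3(BJ)/def2-TZVP: this step's barrier moves by +0.2 kcal/mol between the two. The median move among 290 steps of its class computed alike is +0.3 kcal/mol; eight of ten are found in the span from +0.1 kcal/mol to +0.7 kcal/mol: this step lies inside that span. A small median move, +0.3 kcal/mol: the allowance is what to mind; for a next step of this class computed alike, add the class's median to its barrier at B3LYP-D3(BJ)/def2-SVP and allow 0.4 kcal/mol either way for the barrier at B3LYP-D3(BJ)/def2-TZVP: the sum lay that near in eight of ten or more of the steps counted. The bare distance between this step's two barriers is 0.2 kcal/mol; after the median is added the sum, 26.1 kcal/mol, stands 0.1 kcal/mol away, within the allowance. The 290 steps counted include this step. With the geometries unchanged, a better level, ωB97M-V/def2-TZVP, gives this step a barrier of 33.8 kcal/mol.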